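I begin with the bonds in `CC(C)C[C:9](/[CH:6]=[CH:2]\[CH:3]=[CH:7]\C)=[C:1]=O>>CC(C)C[C:9]1=[CH:6][CH:2]=[CH:3][C@@H:7](C)[C:1]1=O`. C1-C7 forms. That is the one new bond. C1-C9 drops to a single bond. C6-C2 drops to a single bond. C3-C7 drops to a single bond. C9-C6 rises to a double bond. C2-C3 rises to a double bond. No bond breaks in the drawing. C7 carries the methyl group, C9 carries the branched alkyl chain, and C1 keeps its oxygen. The product as drawn holds a six-membered ring.

As drawn, from left to right, this step is a six-electron ring closure of a dienylketene to a cyclohexa-2,4-dienone.

Now the questions. How high is the barrier of this step? How far does that number move when I change the kind of energy? How far does it move when I keep the geometries and change the level?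

I fix my reference before I quote anything. Energies are given in electronic energy at ωB97M-V/def2-TZVP//B3LYP-D3(BJ)/def2-SVP in the gas phase, unless something else is named, and a barrier is counted from the reactant at its lowest located minimum. The calculation finds a barrier in electronic energy above the reactant at its lowest located minimum at ωB97M-V/def2-TZVP//B3LYP-D3(BJ)/def2-SVP in the gas phase that comes to 11.3 kcal/mol.

That is my starting number, and I go through the kinds of energy in turn. Zero-point energy comes in here, and the step shows a barrier in electronic energy with zero-point energy above the reactant at its lowest located minimum at ωB97M-V/def2-TZVP//B3LYP-D3(BJ)/def2-SVP in the gas phase that comes to 11.2 kcal/mol. Enthalpy is my next stop, where I read a barrier in enthalpy above the reactant at its lowest located minimum at ωB97M-V/def2-TZVP//B3LYP-D3(BJ)/def2-SVP in the gas phase that comes to 10.4 kcal/mol. Harmonic free energy comes next, and I note a barrier in free energy (harmonic, 1 atm) above the reactant at its lowest located minimum at ωB97M-V/def2-TZVP//B3LYP-D3(BJ)/def2-SVP in the gas phase that comes to 13.3 kcal/mol.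

The treatment after Grimme places the entropy of each vibration between that of a harmonic oscillator and that of a free rotor, closer to the rotor the softer the vibration, while zero-point energy and enthalpy stay harmonic. With it, the step has a barrier in free energy (low modes after Grimme, 1 atm) above the reactant at its lowest located minimum at ωB97M-V/def2-TZVP//B3LYP-D3(BJ)/def2-SVP in the gas phase that comes to 12.6 kcal/mol.

I change the standard state next. The harmonic treatment gives a barrier in free energy (harmonic, 1 M) above the reactant at its lowest located minimum at ωB97M-V/def2-TZVP//B3LYP-D3(BJ)/def2-SVP in the gas phase that comes to 13.3 kcal/mol. The low modes after Grimme give a barrier in free energy (low modes after Grimme, 1 M) above the reactant at its lowest located minimum at ωB97M-V/def2-TZVP//B3LYP-D3(BJ)/def2-SVP in the gas phase that comes to 12.6 kcal/mol.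

I leave the kinds of energy behind and turn to the levels. On the geometries optimised at B3LYP-D3(BJ)/def2-SVP, the saddle point's and those of the minima on both sides, the barrier in electronic energy above the reactant at its lowest located minimum in the gas phase comes to 8.3 kcal/mol at B3LYP-D3(BJ)/def2-SVP, 10.9 kcal/mol at B3LYP/6-31G(d), 10.0 kcal/mol at B3LYP-D3(BJ)/def2-TZVP, 12.5 kcal/mol at ωB97X-D/def2-TZVP and 11.3 kcal/mol at ωB97M-V/def2-TZVP.

I take each shift against the level of the geometries, one at a time. To begin, in electronic energy in the gas phase, the change from B3LYP-D3(BJ)/def2-SVP to B3LYP/6-31G(d)//B3LYP-D3(BJ)/def2-SVP raises the barrier, counted from the reactant at its lowest located minimum, by 2.6 kcal/mol. Next, in electronic energy in the gas phase, the change from B3LYP-D3(BJ)/def2-SVP to B3LYP-D3(BJ)/def2-TZVP//B3LYP-D3(BJ)/def2-SVP raises the barrier, counted from the reactant at its lowest located minimum, by 1.7 kcal/mol. Then, in electronic energy in the gas phase, the change from B3LYP-D3(BJ)/def2-SVP to ωB97X-D/def2-TZVP//B3LYP-D3(BJ)/def2-SVP raises the barrier, counted from the reactant at its lowest located minimum, by 4.2 kcal/mol.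

Last, I look at where the step leads.

The step has a -30.5 kcal/mol reaction energy in electronic energy between the minima at the two ends of the path at B3LYP-D3(BJ)/def2-SVP in the gas phase.

It also has a -30.4 kcal/mol reaction energy in electronic energy between the minima at the two ends of the path at ωB97M-V/def2-TZVP//B3LYP-D3(BJ)/def2-SVP in the gas phase.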